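Notes to self on the nitrile ylide plus alkyne step, starting at the reactant end, where the two molecules are still separate and every bond is as drawn.

The first molecule is `COc1ccc([C:1]#[N+:8][CH2-:3])cc1`. Reading it off: C1 carries the methoxyphenyl ring and is drawn with a triple bond to N8, which bears the formal positive charge. N8 is joined on its other side to C3, a methylene carbon with the formal negative charge. The three atoms C1, N8 and C3 make up the reacting unit. The second molecule is `FC(F)(F)[C:2]#[CH:6]`, an alkyne. C2 carries the trifluoromethyl group and C6 is the terminal carbon with one hydrogen.

The product is `COc1ccc([C:1]2=[N:8][CH2:3][C:2](C(F)(F)F)=[CH:6]2)cc1`. Its new ring has five members: C1, N8, C3, C2 and C6. To get there, C1-C6 forms and C3-C2 forms. The aryl-bearing carbon ends up bonded to the terminal alkyne carbon, and the methylene carbon ends up bonded to the carbon with the trifluoromethyl group. The alkyne triple bond C6-C2 drops to a double bond in the drawn product. In the drawing the link from C1 to N8 goes from triple to double, and both formal charges are gone.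

Questions to carry along the path. How far apart are the two pairs of carbon atoms near the top of the energy curve? Where in the bond-changing stretch does the transition state lie? How high is the barrier? Do the bonds change in one go or in separate stages? What do the two new bonds look like at the product end?

Two conventions need to be on record. For bond orders, the bond orders are of Wiberg's kind, in the IAO basis. For energies, what follows is electronic energy at B3LYP-D3(BJ)/def2-SVP in the gas phase wherever nothing else is named, with each barrier counted from the complex of the two partners.

Now walk forward. The thing to look at on the reactant side of the stretch is the pair of carbon-carbon gaps, C1 to C6 and C3 to C2, with the bond order across each. In the calculation, 25% into the stretch of the path in which the bonds change, the electronic energy at B3LYP-D3(BJ)/def2-SVP in the gas phase stands at 3.9 kcal/mol above the complex of the two partners; C1-C6 is 2.52 Å long (bond order 0.19), C3-C2 is 2.58 Å long (0.15).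

Next question: where is the top? According to the computed path, the transition state lies at 26% of the stretch of the path in which the bonds change. Judged by how far the bond changes have come, the transition state is early.

The height of that top comes out as a 4.0 kcal/mol barrier in electronic energy above the complex of the two partners at B3LYP-D3(BJ)/def2-SVP in the gas phase. A single point on the same geometry yields a 5.6 kcal/mol barrier in electronic energy above the complex of the two partners at ωB97M-V/def2-TZVP//B3LYP-D3(BJ)/def2-SVP in the gas phase.

On the question of stages, along the path the bonds change in one stage. For each new bond there is also a midpoint marker. For the bond at the aryl-bearing carbon, C1-C6 reaches half of its change at 56% of the stretch of the path in which the bonds change. For the bond at the methylene carbon, C3-C2 reaches half of its change at 53% of that stretch.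

Last stop is the product end of the stretch. What to check there is whether the two gaps have become ordinary ring bonds, and where the energy stands once the ring is closed. At that end, 98% into the stretch of the path in which the bonds change, the electronic energy at B3LYP-D3(BJ)/def2-SVP in the gas phase stands at 62.2 kcal/mol below the complex of the two partners; C1-C6 is 1.69 Å long (bond order 0.98), C3-C2 is 1.53 Å long (0.98).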